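`COC(OC)[C:5](=[CH2:7])[N-:6][N+:3]#[C:9]c1ccccc1`

With a dimethoxymethyl group on C5 and a phenyl group on C9, the step is drawn as `COC(OC)[C:5](=[CH2:7])[N-:6][N+:3]#[C:9]c1ccccc1>>COC(OC)[C:5]1=[N:6][N:3]=[C:9](c2ccccc2)[CH2:7]1`. The step drawn here, read from left to right, is a 1,5-electrocyclisation of an N-vinyl nitrile imine. The reactant is an open chain of five reacting atoms: C7, C5, N6, N3 and C9. C7 is a methylene end, bearing two hydrogens and joined to C5 by a double bond. C5 carries no hydrogen and has three neighbours: C7, N6 and the acetal carbon, which bears two methoxy groups and one hydrogen. The acetal carbon stands outside the reacting atoms, and none of its bonds changes, nor does any bond of the phenyl ring. N6 carries a formal negative charge and has two neighbours, C5 and N3. N3 carries a formal positive charge and is joined to C9 by a triple bond. C9 bears no hydrogen; its two neighbours are N3 and a carbon of the phenyl ring. The two ends of the chain are C7 and C9, and C9-C7 forms between them. In the same step C5-C7 drops to a single bond and N6-C5 rises to a double bond, while C9-N3, a triple bond in the reactant, is a double bond in the product. N6-N3 is drawn as a single bond on both sides of the arrow. New in the product is a five-membered ring with no formal charge, in which C7 stands as a methylene group between C5 and C9, and C5 and C9 each bear a double bond to nitrogen. Reactant and product are isomers. Barriers from the reactant at its lowest located minimum, in electronic energy, in the gas phase, on geometries optimised at B3LYP-D3(BJ)/def2-SVP. -5.2 kcal/mol: by so much this step's barrier moves from M06-2X/def2-TZVP, 18.9 kcal/mol, to ωB97M-V/def2-TZVP, 13.7 kcal/mol. For that change the class's median is -4.8 kcal/mol over 52 steps computed alike; eight of ten lie between -5.1 kcal/mol and -3.7 kcal/mol; this step lies under the lower end of that span. What to allow for on a next step of this class computed alike: 1.1 kcal/mol around the barrier at M06-2X/def2-TZVP with the class's median added, as in eight of ten or more of these steps. For this step the sum is 14.1 kcal/mol and the barrier at ωB97M-V/def2-TZVP 13.7 kcal/mol: 0.4 kcal/mol apart, within the allowance; the allowance is the longer of the span's two sides, so a step beyond the span's nearer end can still lie within the allowance; taken as it is, the barrier at M06-2X/def2-TZVP misses that at ωB97M-V/def2-TZVP by 5.2 kcal/mol; this step is itself among the 52 steps counted.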